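The bonds of this step change in a ring of six atoms at the saddle point: `C[C:3](C[CH:7]([C:5](C)=O)[NH2:6])=[O:2]>>[H]/[N:6]=[CH:7]/C[C:3](C)([OH:2])[C:5](C)=O`. The steps of one class all share one pattern of changing bonds between the same elements; in this step a carbon-carbon bond forms, a hydrogen-oxygen bond forms, a carbon-carbon bond breaks, a hydrogen-nitrogen bond breaks, a carbon-nitrogen single bond becomes a double bond and a carbon-oxygen double bond becomes a single bond; the members are steps that start from one molecule, taken from a public data set and computed anew. The sorting looks at the changing bonds and at which of them share an atom, at nothing beyond in the molecule; the members hold up to 10 non-hydrogen atoms. The reactant is an open-chain amino diketone with six carbons in its backbone. C3 is a ketone carbon, double-bonded to O2 and carrying a methyl group and a methylene group. That methylene group links C3 to C7, a carbon bearing one hydrogen, the amino nitrogen N6 and C5. C5 is the second ketone carbon, with its own oxygen and methyl group, and these make up an acetyl group on C7. N6 has two hydrogens, and H6 is one of them. The acetyl group changes its point of attachment: C7-C5 breaks and C5-C3 forms. H6 changes partner as well: N6-H6 breaks and O2-H6 forms. C3-O2 drops to a single bond, and C7-N6 rises to a double bond. The product is new at two carbons: C3 is now a tertiary alcohol carbon bearing the hydroxyl oxygen O2, a methyl group, the methylene group and C5, and C7 is an imine carbon bearing one hydrogen and N6, which now has one hydrogen of its own. B3LYP-D3(BJ)/def2-SVP for energies, geometries and harmonic frequencies alike, an ideal gas at 298.15 K and 1 atm; in this class one molecule passes through the saddle point, and barriers count from the minimum at the reactant end of the path. A Gibbs free energy of activation adds to the electronic barrier the changes in zero-point energy, thermal enthalpy and, times minus the temperature, entropy. -0.4 kcal/mol: that is the correction of this step, whose barrier is 57.3 kcal/mol in electronic energy and 56.9 kcal/mol in free energy. 53 steps counted for the class: a median correction of -2.5 kcal/mol, four in five between -3.8 kcal/mol and -1.2 kcal/mol; this step's correction lies over that range. To estimate a further step of this class, take 2.5 kcal/mol off its electronic barrier and expect to be within 1.3 kcal/mol, as for at least four in five counted steps. What the median correction gives here, 54.8 kcal/mol, misses the computed 56.9 kcal/mol by 2.1 kcal/mol: outside the margin. This step's electronic barrier is better taken from ωB97M-V/def2-TZVP, which on the same geometries gives 64.3 kcal/mol.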